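`O=[C:1]=[CH:9]Br.C[C:3](F)=[C:8]=O`

Look at the one thing that differs here: the group on C9 is a bromine atom in the bromo member and a methoxy group in the methoxy member. You start from `O=C=CBr` or from `COC=C=O`, and in both cases the partner is `CC(F)=C=O`. The bromo reaction, with its labels, is `O=[C:1]=[CH:9]Br.C[C:3](F)=[C:8]=O>>C[C@@:3]1(F)[C:1](=O)[C@@H:9](Br)[C:8]1=O`. Where does the varied group sit? Directly on a reacting atom: C9-C8 forms at C9, and C1-C3 forms at C1, the neighbour of C9. Meanwhile C9-C1 and C3-C8 each drop to a single bond. Both products hold a four-membered ring with two carbonyl groups.

So you have three questions. What does the swap do to the barrier? Does it reach C9-C8 alone, or C1-C3 as well? And where does each reaction end?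

One convention for all that comes now: unless something else is named, an energy here is an electronic energy at ωB97M-V/def2-TZVP on geometries from B3LYP-D3(BJ)/def2-SVP in the gas phase, and a barrier is counted from the separated molecules. How high are the barriers, then? From the bromo member to the methoxy member the barrier in electronic energy above the separated molecules at ωB97M-V/def2-TZVP//B3LYP-D3(BJ)/def2-SVP in the gas phase goes down by 5.2 kcal/mol, from 8.2 kcal/mol to 3.0 kcal/mol.

Now go to the two transition states, and keep this in mind: bond orders are Wiberg bond orders in the IAO basis, at B3LYP-D3(BJ)/def2-SVP. Begin with C9-C8, the bond on the atom that carries the group. What do you find there? The two members are about the same in the C9-C8 distance and the mean share of their change in bond order that the two forming bonds have made, all at the transition state. Within each member, which new bond has come further? C9-C8 is further along than C1-C3 at the transition state of the bromo member: C9-C8 at the transition state of the bromo member, 1.82 Å, is shorter than C1-C3, 2.96 Å. For the other member, C9-C8 is further along than C1-C3 at the transition state of the methoxy member: C9-C8 at the transition state of the methoxy member, 1.84 Å, is shorter than C1-C3, 2.87 Å.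

Then comes C1-C3, the bond that closes the ring. How long is it in each? C1-C3 at the transition state of the bromo member, 2.96 Å, is longer than that bond at the transition state of the methoxy member, 2.87 Å. And how evenly do the two bonds change? The synchronicity at the transition state of the methoxy member, 0.15, is smaller than that at the transition state of the bromo member, 0.24. Where on the path do you stand? The transition state is early in both members.

Where does each reaction end? The reaction energy in electronic energy between the separate, relaxed molecules of the two sides at ωB97M-V/def2-TZVP//B3LYP-D3(BJ)/def2-SVP in the gas phase for the bromo member, -39.6 kcal/mol, is higher than that for the methoxy member, -43.8 kcal/mol. For a second look at the two barriers, note that the barrier in electronic energy above the separated molecules at B3LYP-D3(BJ)/def2-SVP in the gas phase for the bromo member, 3.0 kcal/mol, is higher than that for the methoxy member, -2.5 kcal/mol.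

And the C1-C3 distance at the transition state, how does it go with the barrier?

In this pair the lower barrier in electronic energy above the separated molecules at ωB97M-V/def2-TZVP//B3LYP-D3(BJ)/def2-SVP in the gas phase goes with the shorter C1-C3 distance at the transition state.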